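The reaction as drawn, `CC(C)/[CH:6]=[S+:9]/[O-:3].C/[CH:8]=[CH:4]\C=O>>CC(C)[C@H:6]1[S:9][O:3][C@@H:8](C)[C@H:4]1C=O`, has an isopropyl group on C6, which is doubly bonded to S9, and S9 carries O3, with a formal positive charge on sulfur and a formal negative charge on oxygen. On the other partner, C8 bears a methyl group and C4 bears the aldehyde group, and the two stand cis across the double bond. C6-C4 and O3-C8 are the two new bonds, and they close a ring of five atoms: C6, S9, O3, C8 and C4. C6-S9 and C4-C8 each drop to a single bond. As drawn, from left to right, this step is a 1,3-dipolar cycloaddition of a sulfine (a thiocarbonyl oxide) to an alkene.

The forecaster reasoned that the aldehyde group would polarise the alkene and help C6 engage C4. It thought that the substituents on both alkene carbons and the isopropyl group on C6 would work against this. The forecaster judged sulfines to be weak dipoles with a wide frontier orbital gap, and it expected this weakness to raise the barrier. The forecaster expected two new single bonds in place of two pi bonds to release much energy. It reasoned that a weak sulfur-oxygen single bond would give part of this back. It thought that the lost charge delocalisation of the sulfine and three adjacent ring substituents would give back more. The forecaster concluded that the step would be moderately exothermic.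

The transition state is endo, with the aldehyde's carbonyl group s-trans to the reacting C4-C8 double bond, and its reacting atoms form a ring of five atoms. For numbers, unless something else is named, an energy here is an electronic energy at ωB97M-V/def2-TZVP on geometries from B3LYP-D3(BJ)/def2-SVP in the gas phase, and a barrier is counted from the separated molecules. The calculation gives a barrier in electronic energy above the separated molecules at ωB97M-V/def2-TZVP//B3LYP-D3(BJ)/def2-SVP in the gas phase that comes to 13.9 kcal/mol. On that height, the blind forecast of 19.0 kcal/mol for the barrier in electronic energy above the separated molecules at ωB97M-V/def2-TZVP//B3LYP-D3(BJ)/def2-SVP in the gas phase came out 5.1 kcal/mol too high.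

Next comes a barrier in electronic energy with zero-point energy above the separated molecules at ωB97M-V/def2-TZVP//B3LYP-D3(BJ)/def2-SVP in the gas phase that comes to 15.5 kcal/mol. The thermal correction leads to a barrier in enthalpy above the separated molecules at ωB97M-V/def2-TZVP//B3LYP-D3(BJ)/def2-SVP in the gas phase that comes to 14.7 kcal/mol. Free energy enters with a barrier in free energy (harmonic, 1 atm) above the separated molecules at ωB97M-V/def2-TZVP//B3LYP-D3(BJ)/def2-SVP in the gas phase that comes to 29.2 kcal/mol. The treatment of low modes after Grimme places each vibration's entropy between that of a harmonic oscillator and that of a free rotor, closer to the rotor the softer the vibration, and it leaves zero-point energy and enthalpy harmonic. This treatment yields a barrier in free energy (low modes after Grimme, 1 atm) above the separated molecules at ωB97M-V/def2-TZVP//B3LYP-D3(BJ)/def2-SVP in the gas phase that comes to 29.7 kcal/mol. The change of standard state brings a barrier in free energy (harmonic, 1 M) above the separated molecules at ωB97M-V/def2-TZVP//B3LYP-D3(BJ)/def2-SVP in the gas phase that comes to 27.3 kcal/mol, and beside it stands a barrier in free energy (low modes after Grimme, 1 M) above the separated molecules at ωB97M-V/def2-TZVP//B3LYP-D3(BJ)/def2-SVP in the gas phase that comes to 27.8 kcal/mol.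

The count can also begin at the complex of the two partners, and from there the calculation places a barrier in electronic energy above the complex of the two partners at ωB97M-V/def2-TZVP//B3LYP-D3(BJ)/def2-SVP in the gas phase that comes to 20.7 kcal/mol. Counted from the complex of the two partners the barrier in electronic energy at B3LYP-D3(BJ)/def2-SVP in the gas phase is 9.9 kcal/mol higher than counted from the separated molecules. The depth of the complex is no sharp number here: in a double-zeta basis close partners borrow each other's basis functions, and that lowers both the complex and the transition state by a few kcal/mol against the separated molecules. With the same zero, free energy shows a barrier in free energy (harmonic, 1 M) above the complex of the two partners at ωB97M-V/def2-TZVP//B3LYP-D3(BJ)/def2-SVP in the gas phase that comes to 24.3 kcal/mol.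

The path ends with a reaction energy in electronic energy between the minima at the two ends of the path at ωB97M-V/def2-TZVP//B3LYP-D3(BJ)/def2-SVP in the gas phase that comes to -25.3 kcal/mol. The step also has a reaction energy in electronic energy between the minima at the two ends of the path at B3LYP-D3(BJ)/def2-SVP in the gas phase that comes to -28.9 kcal/mol. The two sides show a reaction energy in electronic energy between the separate, relaxed molecules of the two sides at ωB97M-V/def2-TZVP//B3LYP-D3(BJ)/def2-SVP in the gas phase that comes to -35.3 kcal/mol. The blind forecast of -26.0 kcal/mol for the reaction energy in electronic energy between the separate, relaxed molecules of the two sides at ωB97M-V/def2-TZVP//B3LYP-D3(BJ)/def2-SVP in the gas phase came out 9.3 kcal/mol too high.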